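The bonds to be made and broken carry their atom labels in the reaction as drawn: `COC[C@H]1[C@H](C(=O)OC)[C@H:4]2[N:5]=[N:1][C@@H:7]1[CH:3]=[N:8]2>>COC[C@H]1[C@H](C(=O)OC)[CH:4]=[N:8][CH:3]=[CH:7]1.[N:1]#[N:5]`. As drawn, from left to right, this step is a retro-Diels-Alder loss of dinitrogen from the bridged adduct of an azine and an alkene or allene.

Two bonds break, C7-N1 and N5-C4, and these two links are all that hold N1 and N5 to the rest of the molecule. No pair of atoms that stood apart on the left side is newly joined on the right; the remaining changes are changes of bond type between atoms already bonded. The left side is one molecule, a bridged bicycle of eight ring atoms, in which two bridgehead carbons are linked by three bridges of two atoms each. The bridgeheads are C4 and C7, and each carries one hydrogen. One bridge is the nitrogen pair N1 and N5, drawn with a double bond. A second is C3 and N8, also drawn with a double bond, with one hydrogen on C3. The third is a pair of saturated carbons: the one next to C4 carries a methyl ester group, and the one next to C7 carries a methoxymethyl group. The right side is two molecules. One is dinitrogen, where N1-N5 rises to a triple bond. The other is a six-membered ring of five carbons and one nitrogen. In that ring, C4-N8 rises to a double bond, N8-C3 drops to a single bond, and C7-C3 rises to a double bond.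

The level is B3LYP-D3(BJ)/def2-SVP in the gas phase, for geometries and harmonic frequencies too; each reaction energy is the difference between the separate, relaxed molecules of the two sides: what the product side has, less what the reactant side has; the class is one in which one molecule becomes two. This step has an electronic reaction energy of -30.0 kcal/mol; with zero-point energy it stands at -34.6 kcal/mol: a correction of -4.6 kcal/mol. The correction is a change in zero-point energy, the energy that every vibration keeps even at absolute zero: two molecules made from one have fewer vibrations together than the one had. Across all classes, over 8,144 computed steps in which one molecule becomes two (none larger than 24 non-hydrogen atoms), the corrections have their median at -3.8 kcal/mol; -5.0 kcal/mol to -2.4 kcal/mol holds four in five; for any such step of a class not counted here: take 3.8 kcal/mol off its electronic reaction energy; margin 1.4 kcal/mol. In this class by itself 538 steps are counted: a median correction of -4.1 kcal/mol, with four in five from -4.4 kcal/mol to -3.8 kcal/mol; this step's own correction lies under that range. The class's rule gives a further step's reaction energy with zero-point energy as its electronic reaction energy less 4.1 kcal/mol, give or take 0.3 kcal/mol, as far as that range reaches from the median; both margins are on the correction between the two kinds of energy, neither on the level's own error. Worked on this step, the rule by the count of molecules gives -33.8 kcal/mol; computed: -34.6 kcal/mol; 0.8 kcal/mol apart, inside the count's margin of 1.4 kcal/mol. By the class's median, -30.0 kcal/mol less 4.1 kcal/mol, the estimate for this step is -34.1 kcal/mol: a gap of 0.5 kcal/mol to the computed -34.6 kcal/mol, outside the class's margin of 0.3 kcal/mol; here the class's rule comes nearer.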